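Student: Can you walk me through this step and tell me how high its barrier is?

Tutor: How close do the two reacting carbons come at the transition state, and how high is the barrier there? Let us read the structures together. The reaction as drawn is `c1([N+]([O-])=O)c([c:8]cc(F)c1)N(C[CH:3]=[CH2:4])C(Oc1ccc2cc(ccc2c1)Br)=O>>c1c(ccc2c1ccc(c2)OC(=O)N1C[C@@H:3]([CH2:4])[c:8]2cc(F)cc(c12)[N+](=O)[O-])Br`. What happens here is an attack of an aryl radical on an allyl group that closes a five-membered ring.

Look at what surrounds the reacting atoms. C8 is the ring carbon with the unpaired electron. The ring carbon beside it carries the nitrogen, and the next ring carbon along carries the nitro group. Going the other way from C8, fluorine stands on the second ring carbon. The nitrogen carries the allyl group, in which C3 is the inner alkene carbon and C4 the terminal one. The nitrogen also carries a carbonyl group, whose carbon bears a second oxygen that holds the bromonaphthalene rings.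

Now compare the two sides. One bond forms: C3-C8 closes. Nothing is marked as breaking. C4-C3 becomes single, and in the product the unpaired electron stands on C4.

That leaves two questions about the transition state. How long is the new bond there? And what does the double bond look like in the same structure?

For the new bond, the calculation shows a C3-C8 distance of 2.30 Å at the saddle, beside C3-C8 at 1.52 Å in the path's last minimum. The alkene bond appears as C4-C3 at 1.33 Å at the path's start, C4-C3 at 1.35 Å at the transition state and C4-C3 at 1.48 Å at the path's product end.

Now for the energy. How large is the barrier, and where does the step finish? For the energies, numbers mean gas-phase electronic energy, measured from the path's first minimum. Both geometries and energies were produced by a neural network potential, OrbMol v2. This ring closure has a barrier of 2.0 kcal/mol. For the whole step, the calculation yields a reaction energy of -34.5 kcal/mol, from one end of the path to the other. The barrier rests on one initial conformer. The potential approximates ωB97M-V/def2-TZVPD.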